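At the reactant end of the path stands an open chain, and the discussion of this case starts from its connectivity: `CC(C)(C)O[C:5](/[CH:2]=[N:7]/C)=[N+:3]=[N-:4]>>CC(C)(C)O[c:5]1[cH:2][n:7](C)[n:4][n:3]1`. As drawn, from left to right, this step is a ring closure of an alpha-diazoimine to a 1,2,3-triazole.

In the reactant, C5 carries the tert-butoxy group and the diazo unit, whose atoms C5, N3 and N4 stand in a row, with the formal positive charge on N3 and the formal negative charge on N4. C5 is also bonded to C2, which bears one hydrogen, and C2 is joined by a double bond to N7, the imine nitrogen, which bears the methyl group. The chain from N4 through N3, C5 and C2 to N7 holds five atoms, and its two ends are the nitrogens that are bonded to each other in the product. The product holds a five-membered ring. Its ring atoms are C5, C2, N7, N4 and N3, with the tert-butoxy group still on C5 and the methyl group still on N7. The formal charges of the diazo unit are absent from the product as drawn.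

One bond forms, N7-N4, and as drawn none breaks. By bond order is meant the Wiberg bond order in the IAO basis. By that measure bonds already present change as well: C2-C5 rises in order, while N7-C2 and N3-N4 fall in order. In the drawing, with the ring in its Kekulé form, N3-N4 is double on both sides, and C5-N3 goes from double to single.

What remains open is the course of this change. How high is the barrier? Where along the path does the transition state lie? In how many stages do the bonds change? At what point does the new bond reach the midpoint of its change? And what energy separates the two ends of the path?

Energies enter from here on. Unless something else is named, an energy here is an electronic energy at B3LYP-D3(BJ)/def2-SVP in the gas phase, and a barrier is counted from the minimum at the reactant end of the path. Along the path, the thing to look at is the distance between N7 and N4, and the bond order of the bond between them. 25% into the stretch of the path in which the bonds change, the electronic energy at B3LYP-D3(BJ)/def2-SVP in the gas phase stands at 6.1 kcal/mol above the minimum at the reactant end of the path; N7-N4 is 2.37 Å long (bond order 0.28). The transition state comes at 25% of the stretch of the path in which the bonds change, and judged by how far the bond changes have come, the transition state is early.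

The height of that saddle point is the next matter. The transition state stands at a barrier in electronic energy above the minimum at the reactant end of the path at B3LYP-D3(BJ)/def2-SVP in the gas phase that comes to 6.1 kcal/mol. Beside it stands a barrier in electronic energy above the minimum at the reactant end of the path at ωB97M-V/def2-TZVP//B3LYP-D3(BJ)/def2-SVP in the gas phase that comes to 8.1 kcal/mol.

The question of stages has a plain answer in the calculation: along the path the bonds change in one stage. The new bond is the one to follow onward. N7-N4 reaches half of its change at 62% of the stretch of the path in which the bonds change.

Beyond that mark, the same distance and the same bond order are again the things to read. 75% into the stretch of the path in which the bonds change, the electronic energy at B3LYP-D3(BJ)/def2-SVP in the gas phase stands at 4.7 kcal/mol below the minimum at the reactant end of the path; N7-N4 is 1.71 Å long (bond order 0.88). The point at 75% of that stretch is not the path's end: its energy stands 25.5 kcal/mol above the minimum at the product end of the path. The calculation gives a reaction energy of -30.2 kcal/mol in electronic energy between the minima at the two ends of the path at B3LYP-D3(BJ)/def2-SVP in the gas phase.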